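`Cl[C:9]#[N+:8][O-:5].CO/[CH:6]=[CH:4]/[N+](=O)[O-]`

I start with the bonds. C9-C6 forms. O5-C4 forms. Nothing breaks outright. I take the two molecules as drawn: `Cl[C:9]#[N+:8][O-:5]` and `CO/[CH:6]=[CH:4]/[N+](=O)[O-]`. In one of them, C9 carries the chlorine and is triply bonded to N8, and N8 carries O5. In the other, C6 bears the methoxy group and C4 bears the nitro group, with a double bond between them.

Now I close the ring. C9 goes to C6, O5 goes to C4. C9-N8 drops to a double bond. C6-C4 drops to a single bond. The product is `CO[C@H:6]1[C:9](Cl)=[N:8][O:5][C@@H:4]1[N+](=O)[O-]`, a ring of five members. At the saddle point the reacting atoms form a ring of five atoms: C9, N8, O5, C4, C6.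

That settles what happens. How high is the climb? And from where do I count it? I need a convention before I quote anything. Here it is: barriers are counted from the separated molecules; unless something else is named they are given in electronic energy, in the gas phase, at ωB97M-V/def2-TZVP//B3LYP-D3(BJ)/def2-SVP.

On that footing the calculation gives a barrier of 13.7 kcal/mol in electronic energy above the separated molecules at ωB97M-V/def2-TZVP//B3LYP-D3(BJ)/def2-SVP in the gas phase.

But two partners meet before they react. What if I count from their complex? For the same saddle point I then find a barrier of 20.7 kcal/mol in electronic energy above the complex of the two partners at ωB97M-V/def2-TZVP//B3LYP-D3(BJ)/def2-SVP in the gas phase. Same structure, another zero, another number. I keep both and label both.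

How far apart do the two zeros lie at the level of the geometry itself? There, counted from the complex of the two partners the barrier in electronic energy at B3LYP-D3(BJ)/def2-SVP in the gas phase is 9.0 kcal/mol higher than counted from the separated molecules. One caution: in a basis of this size each partner borrows the other's basis functions once the two are close, which lowers the complex and the transition state by a few kcal/mol against the separated molecules (basis-set superposition).

Next question: what does the choice of level do, with the geometries left alone? I set them side by side: with the saddle point and the minima on both sides kept as optimised at B3LYP-D3(BJ)/def2-SVP, the barrier in electronic energy above the separated molecules in the gas phase comes to 8.7 kcal/mol at B3LYP-D3(BJ)/def2-SVP, 9.1 kcal/mol at PBE0-D3(BJ)/def2-SVP, 13.5 kcal/mol at ωB97X-D/6-311+G(d,p), 13.5 kcal/mol at ωB97X-D/def2-SVP and 13.7 kcal/mol at ωB97M-V/def2-TZVP.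

I go through the shifts one at a time. To begin, set against B3LYP-D3(BJ)/def2-SVP, PBE0-D3(BJ)/def2-SVP//B3LYP-D3(BJ)/def2-SVP moves the barrier, counted from the separated molecules, by 0.4 kcal/mol, which counts as about the same, both in electronic energy in the gas phase. Next, set against B3LYP-D3(BJ)/def2-SVP, ωB97X-D/def2-SVP//B3LYP-D3(BJ)/def2-SVP raises the barrier, counted from the separated molecules, by 4.8 kcal/mol, both in electronic energy in the gas phase. Then, set against B3LYP-D3(BJ)/def2-SVP, ωB97X-D/6-311+G(d,p)//B3LYP-D3(BJ)/def2-SVP raises the barrier, counted from the separated molecules, by 4.9 kcal/mol, both in electronic energy in the gas phase. I note them and pass no judgement.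

What remains is the medium. What does a continuum around the molecules do to the count? I begin with toluene: going from the gas phase to a conductor-like polarizable continuum model of toluene at B3LYP-D3(BJ)/def2-SVP, in electronic energy, raises the barrier, counted from the separated molecules, by 1.3 kcal/mol. With the other model of the same solvent, going from the gas phase to the SMD (solvation model based on density) continuum model of toluene at B3LYP-D3(BJ)/def2-SVP, in electronic energy, moves the barrier, counted from the separated molecules, by 0.9 kcal/mol, which counts as about the same. Then acetonitrile: going from the gas phase to a conductor-like polarizable continuum model of acetonitrile at B3LYP-D3(BJ)/def2-SVP, in electronic energy, raises the barrier, counted from the separated molecules, by 2.3 kcal/mol. And finally, going from the gas phase to the SMD (solvation model based on density) continuum model of acetonitrile at B3LYP-D3(BJ)/def2-SVP, in electronic energy, moves the barrier, counted from the separated molecules, by 0.9 kcal/mol, which counts as about the same.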